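A: In `c1ccc(c(c1)F)COc1ccc(C[N:5]2CCC[C@H]2C(=O)N)cc1.[CH2:2](C=C)[Br:4]>>C=C[CH2:2][N@@+:5]1(Cc2ccc(OCc3ccccc3F)cc2)CCC[C@H]1C(N)=O.[Br-:4]`, N5-C2 forms and C2-Br4 breaks.

In kind, the step is a halide displacement at carbon by a tertiary amine.

A: In the substrate N5 is a ring nitrogen bonded to three carbons, and in the allyl bromide C2 carries Br4. In the product N5 is bonded to four carbons and carries a formal positive charge, and Br4 stands as bromide.

B: How high is the saddle point between those two sides? Is there one number for it, or several? And what does each number depend on?

A: Several, all for one and the same saddle point. To begin with, gas-phase electronic energy is meant, counted from the isolated molecules, if nothing else is said. The neural network potential OrbMol v2 supplied both energies and geometries. On that basis this step has a 22.1 kcal/mol barrier in electronic energy above the separate molecules. The path was followed from a single initial conformer.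

B: That is bare electronic energy. Which other kind of energy can we place beside it?

A: Free energy, with low modes after Grimme.

B: What does that treatment of low modes do?

A: Each vibration is treated as lying between an oscillator and a free rotor, and the softer the vibration, the closer to the rotor.

B: And what does the change of kind do to the barrier?

A: On the scale of free energy (low modes treated after Grimme, at 298 K and 1 atm), the barrier counted from the separate molecules stands 17.0 kcal/mol above its value in electronic energy. The step then has a 39.1 kcal/mol barrier in free energy above the separated molecules.

B: Both of those use the separated molecules. From where else can the count begin?

A: From the two partners held as one unit. The electronic barrier is 9.8 kcal/mol higher from the partners' complex than from the separate molecules. The calculation puts it at a 31.9 kcal/mol barrier in electronic energy above the two partners' complex.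

B: And in free energy, counted from that same unit?

A: There this step has a 34.1 kcal/mol barrier in free energy above the two partners' complex. The potential mimics ωB97M-V in def2-TZVPD.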